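Begin with what the drawing can vouch for. In `CC/[CH:4]=[N+:1](/C)[O-:7]` the carbon C4 carries an ethyl group and a hydrogen and is double-bonded to N1, N1 carries a methyl group and the formal positive charge, and O7 carries the formal negative charge. In `C1CC1[C:5]#[CH:8]` the triple bond joins C5, which bears a cyclopropyl ring, to C8, the terminal carbon with its hydrogen. The reacting ends of the first molecule are C4 and O7, and those of the second are C5 and C8.

Which end meets which? Two pairings are open, and the drawing alone settles neither. The first is `CC/[CH:4]=[N+:1](/C)[O-:7].C1CC1[C:5]#[CH:8]>>CC[C@H:4]1[N:1](C)[O:7][CH:8]=[C:5]1C1CC1`, where C4-C5 forms and O7-C8 forms; it goes by the name substituted carbon at carbon. The second is `CC/[CH:4]=[N+:1](/C)[O-:7].C1CC1[C:5]#[CH:8]>>CC[C@H:4]1[N:1](C)[O:7][C:5](C2CC2)=[CH:8]1`, where C4-C8 forms and O7-C5 forms; it goes by the name substituted carbon at oxygen. Two bonds form on each path, and each product is a ring of five atoms holding N1 next to O7. On both paths C4-N1 drops to a single bond and C5-C8 drops to a double bond. The question at the fork is where the carbon bearing the cyclopropyl ring ends up, beside C4 or beside O7.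

What should one expect from these structures alone? The forecaster reasoned that joining C5 to C4 would push the cyclopropyl and ethyl groups into the same region of the new ring. It thought that joining C5 to O7 would keep those groups apart. The forecaster argued that a weak donor on the alkyne would enlarge the occupied orbital lobe on C8. It reasoned that the electron-poor C4 would prefer to attack that terminal carbon, and that O7 would close onto C5. The forecaster expected that the substituted carbon at oxygen path would have the lower barrier, and it guessed a figure for the gap.

What follows is electronic energy at ωB97M-V/def2-TZVP on geometries from B3LYP-D3(BJ)/def2-SVP in the gas phase, with each barrier counted from the separated molecules, wherever nothing else is named. Take the two barriers: the blind forecast that the substituted carbon at oxygen path would have the lower barrier holds: the barrier in electronic energy above the separated molecules at ωB97M-V/def2-TZVP//B3LYP-D3(BJ)/def2-SVP in the gas phase on the substituted carbon at carbon path, 15.9 kcal/mol, is higher than that on the substituted carbon at oxygen path, 14.1 kcal/mol. The blind forecast of 2.5 kcal/mol for the gap by which the substituted carbon at oxygen path would lie below the other, both barriers taken in electronic energy above the separated molecules at ωB97M-V/def2-TZVP//B3LYP-D3(BJ)/def2-SVP in the gas phase, came out 0.7 kcal/mol too large, which counts as a hit.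

What does that come to for the fork? The substituted carbon at oxygen path is favoured over the substituted carbon at carbon path, of the paths computed. As a single figure, the barrier in electronic energy above the separated molecules at ωB97M-V/def2-TZVP//B3LYP-D3(BJ)/def2-SVP in the gas phase of the substituted carbon at oxygen path lies 1.8 kcal/mol below that of the substituted carbon at carbon path.

Two heights say nothing of the structures behind them. At either saddle point the reacting atoms form a ring of five atoms. Before those saddle points are opened up, the terms need fixing: the charges are IAO charges and the bond orders are of Wiberg's kind, in the IAO basis, at B3LYP-D3(BJ)/def2-SVP. How far has each path travelled when it gets there? The transition state is early in both paths. That is a statement about a whole path, and a sceptic wants it bond by bond. C4-C5 stands at 33% of its change in bond order at the transition state of the substituted carbon at carbon path, and O7-C8 stands at 29% of its change in bond order. On the rival path, C4-C8 stands at 35% of its change in bond order at the transition state of the substituted carbon at oxygen path, and O7-C5 stands at 26% of its change in bond order.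

What about the atoms of the first molecule, which stand in both rings? At the carbon end, the charge on C4 at the transition state of the substituted carbon at carbon path, -0.03 e, and that at the transition state of the substituted carbon at oxygen path, -0.02 e, are about the same. The oxygen end is the next place to look: the charge on O7 at the transition state of the substituted carbon at carbon path, -0.43 e, is more positive than that at the transition state of the substituted carbon at oxygen path, -0.46 e.

That leaves the two carbons of the former triple bond, and here each has a different partner on each path. They come out with a charge of -0.10 e on C5 at the transition state of the substituted carbon at carbon path and a charge of -0.18 e on C8. The same pair on the rival path comes out with a charge of 0.02 e on C5 at the transition state of the substituted carbon at oxygen path and a charge of -0.29 e on C8.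

What of the far end of each path, the two rings once closed? The reaction energy in electronic energy between the separate, relaxed molecules of the two sides at ωB97M-V/def2-TZVP//B3LYP-D3(BJ)/def2-SVP in the gas phase on the substituted carbon at oxygen path, -50.6 kcal/mol, is lower than that on the substituted carbon at carbon path, -47.8 kcal/mol.

One doubt remains: does the answer hang on the method behind the energies? The barrier in electronic energy above the separated molecules at B3LYP-D3(BJ)/def2-SVP in the gas phase on the substituted carbon at carbon path, 11.3 kcal/mol, is higher than that on the substituted carbon at oxygen path, 9.4 kcal/mol.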